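`CC(C)(CC#N)[CH:3]=[O+:6][BH3-:9]`

The bond H9-C3 has to be made and the bond B9-H9 has to be broken in the step `CC(C)(CC#N)[CH:3]=[O+:6][BH3-:9]>>CC(C)(CC#N)[CH2:3][O:6][BH2:9]`. As drawn, from left to right, this step is a hydride shift from boron to carbon in the Lewis adduct of a borane and a carbonyl compound. On the left stands one molecule with two formal charges, a positive one on O6 and a negative one on B9. O6 is doubly bonded to C3 and singly bonded to B9. B9 carries three hydrogens, H9 among them. C3 carries one further hydrogen and is joined to a carbon that bears two methyl groups and a methylene group, and this methylene group carries the cyano group. On the right stands a neutral molecule with no formal charge on any atom. H9 is now the second hydrogen on C3, and C3-O6 drops to a single bond. O6 has two single bonds, one to C3 and one to B9. B9 carries two hydrogens beside O6.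

The comparison is of electronic energies in the gas phase; each reaction energy is taken between the reactant and the product, each at its lowest located minimum; the two levels differ in how the energy is computed, not in the structures: the geometries are those of B3LYP-D3(BJ)/def2-SVP. The reaction energy of this step is -39.9 kcal/mol at B3LYP-D3(BJ)/def2-SVP, -38.8 kcal/mol at B3LYP-D3(BJ)/def2-TZVP; the shift is +1.1 kcal/mol. Within the class, over 253 counted steps, the same change of level shifts the reaction energy by +1.1 kcal/mol in the median, by +0.3 kcal/mol to +1.5 kcal/mol in eight of ten; this step is among those counted and lies inside that span. On a further step of the class, add 1.1 kcal/mol to the value at B3LYP-D3(BJ)/def2-SVP, and the result estimates that step's reaction energy at B3LYP-D3(BJ)/def2-TZVP, give or take 0.8 kcal/mol, as far as that span reaches from the median; the margin tells how well the one level can stand in for the other in this class, not how accurate either is. On this step -39.9 kcal/mol plus 1.1 kcal/mol gives -38.8 kcal/mol, which is the value computed at B3LYP-D3(BJ)/def2-TZVP to the tenth.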